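`CC(C)(C)O[C:4](=[CH2:3])[CH-:5][N+:2](C)=[CH2:7]>>CC(C)(C)O[C:4]1=[CH:5][N:2](C)[CH2:7][CH2:3]1`

`C[N+:2]([CH-:5][C:4](Oc1ccccc1)=[CH2:3])=[CH2:7]>>C[N:2]1[CH:5]=[C:4](Oc2ccccc2)[CH2:3][CH2:7]1`

As drawn, from left to right, either reaction is a 1,5-electrocyclisation of a C-vinyl azomethine ylide.

The single change between the two structures is the group on C4: a tert-butoxy group in the tert-butoxy member, a phenoxy group in the phenoxy member. Everything else in the two drawings is identical. Each reactant is an open chain. N2 carries a methyl group and a formal positive charge, and it is double-bonded to the methylene carbon C7. On its other side, N2 is bonded to C5, which bears one hydrogen and a formal negative charge. C5 is bonded to C4, and C4 is double-bonded to the methylene carbon C3. In both reactions, the new bond C7-C3 forms between the two methylene ends, so the chain closes, and no bond breaks as drawn. In the same step, N2-C7 drops to a single bond, C4-C3 drops to a single bond, and C5-C4 rises to a double bond. The varied group stands on C4, which forms no new bond and sits next to C3, one end of the new bond. The group is attached to C4 through its oxygen. Each product is a neutral ring of five atoms, one of them nitrogen. In it, N2 keeps its methyl group and C4 keeps its tert-butoxy or phenoxy group.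

The barriers are given in electronic energy, all of them at B3LYP-D3(BJ)/def2-SVP; a gap is called only where it is larger than 1.0 kcal/mol; the two barriers have the same kind of zero: the reactant at its lowest located minimum; both media use one set of geometries, optimised in the gas phase.

In the gas phase, the tert-butoxy member has a barrier of 10.1 kcal/mol and the phenoxy member one of 11.9 kcal/mol, a gap of 1.8 kcal/mol with the tert-butoxy member as the lower.

The tert-butoxy member comes to a barrier of 10.4 kcal/mol in a conductor-like polarizable continuum model of toluene, the phenoxy member to one of 12.2 kcal/mol: the tert-butoxy member has the lower barrier, by 1.8 kcal/mol.

The barriers move by +0.3 kcal/mol for the tert-butoxy member and by +0.3 kcal/mol for the phenoxy member between the gas phase and the conductor-like model of toluene; the gap, the phenoxy member's barrier less the tert-butoxy member's, stays at +1.8 kcal/mol: unchanged to the tenth.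

With 123 pairs of 79 reactions of this class counted, a single barrier moves by a median of 0.1 kcal/mol, the gap of a pair by a median of 0.1 kcal/mol, signs left aside; eight of ten gaps stay within 0.5 kcal/mol; 61 of the pairs have a gap that is called in the gas phase: in the conductor-like model of toluene the order is kept in 52 of these, turned round in none and too close to call in 9; this pair is one of those counted.

Where a further pair of the class comes in, the estimate of the gap in the conductor-like model of toluene is the gap in the gas phase, to within 0.5 kcal/mol in eight cases of ten; the barriers themselves move no further in this class: 0.1 kcal/mol in the median against 0.1 kcal/mol; these numbers are on the change of medium alone, not on how true the continuum model is.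

For this pair the gap's move is 0.0 kcal/mol: within the 0.5 kcal/mol that covers eight cases of ten; the pair's order holds: the tert-butoxy member has the lower barrier in the gas phase and in the conductor-like model of toluene.

How often such an estimate holds was counted on some computed cases of the class; for further cases it may hold less often.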